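`Clc1ccccc1[C:2]#[N+:3][O-:5].CCO[C:6]#[CH:9]`

A chlorophenyl ring sits on C2 of the nitrile oxide `[O-:5][N+:3]#[C:2]c1ccccc1Cl`, and C2 is bonded to N3, which carries O5. The alkyne partner bears hydrogen on C9 and the group that varies on C6, so this group stands directly on a reacting atom. Oxygen is the atom attached to C6 in the ethoxy alkyne `[CH:9]#[C:6]OCC` and the methoxy alkyne `[CH:9]#[C:6]OC`. Carbon is attached to C6 in the methyl alkyne `C#CC`, the trifluoromethyl alkyne `C#CC(F)(F)F` and the cyclopropyl alkyne `C#CC1CC1`. Drawn for the ethoxy member, the step is `Clc1ccccc1[C:2]#[N+:3][O-:5].CCO[C:6]#[CH:9]>>CCO[c:6]1[o:5][n:3][c:2](-c2ccccc2Cl)[cH:9]1`. Two bonds form in every member, C2-C9 and O5-C6, and the reacting atoms make a ring of five atoms at the transition state.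

From the structures one would expect the order of the barriers to depend on what the group on C6 does to the alkyne. The forecaster reasoned that an alkoxy group would raise the occupied pi level and make C9 the electron-rich end. That end should bond to the electrophilic C2, so the ethoxy and methoxy members were expected to have the lowest barriers. Ethoxy should come marginally ahead of methoxy, since the forecaster judged the longer chain a slightly better donor. The trifluoromethyl group was expected to lower the unoccupied pi level and ease distortion of the alkyne, but the forecaster thought that its polarization would oppose the bonding pattern. That member should therefore come behind the two alkoxy members and ahead of cyclopropyl. Cyclopropyl was expected to donate weakly through its bent bonds and to beat methyl by a small margin. The forecaster judged methyl the least activated alkyne, with the highest barrier.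

In what comes next, unless something else is named, an energy here is an electronic energy at ωB97M-V/def2-TZVP on geometries from B3LYP-D3(BJ)/def2-SVP in the gas phase and a barrier is counted from the separated molecules. On the sequence of the five barriers, the blind forecast that the barriers would rise in the order the ethoxy member, the methoxy member, the trifluoromethyl member, the cyclopropyl member and the methyl member holds as far as the calculation tells them apart: in rising order of the barrier in electronic energy above the separated molecules at ωB97M-V/def2-TZVP//B3LYP-D3(BJ)/def2-SVP in the gas phase: the trifluoromethyl member, 13.1 kcal/mol, and the ethoxy member, 13.4 kcal/mol, and the methoxy member, 13.7 kcal/mol, about the same; the cyclopropyl member, 15.1 kcal/mol, and the methyl member, 15.1 kcal/mol, about the same. Across the members this amounts to a range of 2.0 kcal/mol between the lowest and the highest value of the barrier in electronic energy above the separated molecules at ωB97M-V/def2-TZVP//B3LYP-D3(BJ)/def2-SVP in the gas phase in the series.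

How far have the new bonds come at the saddle point? By bond order is meant the Wiberg bond order in the IAO basis, at B3LYP-D3(BJ)/def2-SVP. The transition state is early in all five members. C2-C9 has covered 23% of the way to its product bond order at the transition state of the ethoxy member, and O5-C6 has covered 11% of the way to its product bond order. For comparison, C2-C9 has covered 22% of the way to its product bond order at the transition state of the trifluoromethyl member, and O5-C6 has covered 17% of the way to its product bond order. With oxygen on C6, the optimised structures have C2-C9 at 2.15 Å and O5-C6 at 2.67 Å at the transition state of the ethoxy member and C2-C9 at 2.17 Å and O5-C6 at 2.61 Å at the transition state of the methoxy member. With carbon on C6, they have C2-C9 at 2.19 Å and O5-C6 at 2.39 Å at the transition state of the methyl member, C2-C9 at 2.19 Å and O5-C6 at 2.42 Å at the transition state of the cyclopropyl member and C2-C9 at 2.21 Å and O5-C6 at 2.29 Å at the transition state of the trifluoromethyl member. Does the O5-C6 distance at the transition state go along with the barrier?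

Among the five members, in four of the six pairs that differ in both, the lower barrier in electronic energy above the separated molecules at ωB97M-V/def2-TZVP//B3LYP-D3(BJ)/def2-SVP in the gas phase goes with the longer O5-C6 distance at the transition state, in the other two with the shorter: the two do not go one way together.

Now the reaction energies. The ethoxy alkyne gives a reaction energy for the ethoxy member of -93.2 kcal/mol in electronic energy between the separate, relaxed molecules of the two sides at ωB97M-V/def2-TZVP//B3LYP-D3(BJ)/def2-SVP in the gas phase. For the methoxy alkyne the calculation has a reaction energy for the methoxy member of -94.2 kcal/mol in electronic energy between the separate, relaxed molecules of the two sides at ωB97M-V/def2-TZVP//B3LYP-D3(BJ)/def2-SVP in the gas phase. Among the carbon-bound groups, the trifluoromethyl alkyne comes with a reaction energy for the trifluoromethyl member of -85.8 kcal/mol in electronic energy between the separate, relaxed molecules of the two sides at ωB97M-V/def2-TZVP//B3LYP-D3(BJ)/def2-SVP in the gas phase. Ring closure of the cyclopropyl alkyne shows a reaction energy for the cyclopropyl member of -85.6 kcal/mol in electronic energy between the separate, relaxed molecules of the two sides at ωB97M-V/def2-TZVP//B3LYP-D3(BJ)/def2-SVP in the gas phase. The methyl alkyne has a reaction energy for the methyl member of -84.5 kcal/mol in electronic energy between the separate, relaxed molecules of the two sides at ωB97M-V/def2-TZVP//B3LYP-D3(BJ)/def2-SVP in the gas phase. Does the reaction energy go along with the barrier here?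

Among the five members, in every pair that differs in both, the lower barrier in electronic energy above the separated molecules at ωB97M-V/def2-TZVP//B3LYP-D3(BJ)/def2-SVP in the gas phase goes with the lower reaction energy between the separate, relaxed molecules of the two sides; in one further pair the barrier differs though the reaction energy does not.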